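How high is the barrier of the step `C[C@@H:6]1[C:9](=O)[CH:4]=[C:2]1c1ccncc1>>C/[CH:6]=[C:2](/c1ccncc1)[CH:4]=[C:9]=O`, and what does that number mean? C2 carries a pyridyl group, C6 a methyl group and a hydrogen, C9 the carbonyl oxygen and C4 one hydrogen, and these four carbons make up a four-membered ring. As drawn, C9-C6 breaks, C4-C2 drops to a single bond, C9-C4 rises to a double bond and C2-C6 rises to a double bond.

The step drawn here, read from left to right, is an electrocyclic ring opening of a cyclobutenone to a vinylketene.

The forecaster reasoned that release of the four-membered ring should drive the opening forward, and that the lost conjugated enone should work against it. It expected the pyridyl group on C2 to stabilise the open form through conjugation. It reasoned that the methyl group on C6 would give a stable internal alkene. The forecaster concluded that the reaction energy would be slightly uphill. The forecaster pictured a transition state with the C9-C6 bond partly broken and the new conjugation partly formed. It expected an outward-turning methyl group and the conjugated aryl group to ease the barrier, but it mistook the direction of the turn: in the step as drawn, the methyl group turns inward and ends up cis to C4.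

For the numbers that answer this, the level is ωB97M-V/def2-TZVP//B3LYP-D3(BJ)/def2-SVP in the gas phase and the energies are given in electronic energy, unless something else is named; a barrier is counted from the reactant at its lowest located minimum. The calculation gives the step a 31.3 kcal/mol barrier in electronic energy above the reactant at its lowest located minimum at ωB97M-V/def2-TZVP//B3LYP-D3(BJ)/def2-SVP in the gas phase. The blind forecast of 29.0 kcal/mol for the barrier in electronic energy above the reactant at its lowest located minimum at ωB97M-V/def2-TZVP//B3LYP-D3(BJ)/def2-SVP in the gas phase lies 2.3 kcal/mol under the calculated value.

Now the kinds of energy. Zero-point energy is the vibrational energy that a molecule keeps even at absolute zero. With it, the step has a 29.7 kcal/mol barrier in electronic energy with zero-point energy above the reactant at its lowest located minimum at ωB97M-V/def2-TZVP//B3LYP-D3(BJ)/def2-SVP in the gas phase. As a shift, going from electronic energy to electronic energy with zero-point energy at B3LYP-D3(BJ)/def2-SVP in the gas phase lowers the barrier, counted from the reactant at its lowest located minimum, by 1.6 kcal/mol. In enthalpy, the same saddle point shows a 29.6 kcal/mol barrier in enthalpy above the reactant at its lowest located minimum at ωB97M-V/def2-TZVP//B3LYP-D3(BJ)/def2-SVP in the gas phase. In free energy, the step has a 29.8 kcal/mol barrier in free energy (harmonic, 1 atm) above the reactant at its lowest located minimum at ωB97M-V/def2-TZVP//B3LYP-D3(BJ)/def2-SVP in the gas phase. As a shift, going from electronic energy to free energy (harmonic, 1 atm) at B3LYP-D3(BJ)/def2-SVP in the gas phase lowers the barrier, counted from the reactant at its lowest located minimum, by 1.5 kcal/mol. Treating the low modes after Grimme yields a 29.7 kcal/mol barrier in free energy (low modes after Grimme, 1 atm) above the reactant at its lowest located minimum at ωB97M-V/def2-TZVP//B3LYP-D3(BJ)/def2-SVP in the gas phase. The other standard state carries a 29.8 kcal/mol barrier in free energy (harmonic, 1 M) above the reactant at its lowest located minimum at ωB97M-V/def2-TZVP//B3LYP-D3(BJ)/def2-SVP in the gas phase and a 29.7 kcal/mol barrier in free energy (low modes after Grimme, 1 M) above the reactant at its lowest located minimum at ωB97M-V/def2-TZVP//B3LYP-D3(BJ)/def2-SVP in the gas phase.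

The next question is the level of theory. On the geometries optimised at B3LYP-D3(BJ)/def2-SVP, the saddle point's and those of the minima on both sides, the barrier in electronic energy above the reactant at its lowest located minimum in the gas phase comes to 28.4 kcal/mol at B3LYP-D3(BJ)/def2-SVP, 31.1 kcal/mol at PBE0-D3(BJ)/def2-SVP, 32.7 kcal/mol at ωB97X-D/6-311+G(d,p) and 31.3 kcal/mol at ωB97M-V/def2-TZVP. Step by step, in electronic energy in the gas phase, the change from B3LYP-D3(BJ)/def2-SVP to PBE0-D3(BJ)/def2-SVP//B3LYP-D3(BJ)/def2-SVP raises the barrier, counted from the reactant at its lowest located minimum, by 2.7 kcal/mol. Likewise, in electronic energy in the gas phase, the change from B3LYP-D3(BJ)/def2-SVP to ωB97X-D/6-311+G(d,p)//B3LYP-D3(BJ)/def2-SVP raises the barrier, counted from the reactant at its lowest located minimum, by 4.3 kcal/mol.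

The solvent shifts come last. Going from the gas phase to a conductor-like polarizable continuum model of toluene at B3LYP-D3(BJ)/def2-SVP, in electronic energy, raises the barrier, counted from the reactant at its lowest located minimum, by 1.1 kcal/mol, and going from the gas phase to the SMD (solvation model based on density) continuum model of toluene at B3LYP-D3(BJ)/def2-SVP, in electronic energy, raises the barrier, counted from the reactant at its lowest located minimum, by 1.3 kcal/mol. In the other solvent, going from the gas phase to a conductor-like polarizable continuum model of acetonitrile at B3LYP-D3(BJ)/def2-SVP, in electronic energy, raises the barrier, counted from the reactant at its lowest located minimum, by 2.0 kcal/mol, and going from the gas phase to the SMD (solvation model based on density) continuum model of acetonitrile at B3LYP-D3(BJ)/def2-SVP, in electronic energy, raises the barrier, counted from the reactant at its lowest located minimum, by 2.3 kcal/mol.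

What remains is where the step leads. The path ends with a 0.3 kcal/mol reaction energy in electronic energy between the minima at the two ends of the path at ωB97M-V/def2-TZVP//B3LYP-D3(BJ)/def2-SVP in the gas phase. The two molecules show a 0.3 kcal/mol reaction energy in electronic energy between the separate, relaxed molecules of the two sides at ωB97M-V/def2-TZVP//B3LYP-D3(BJ)/def2-SVP in the gas phase. The path also carries a -0.7 kcal/mol reaction energy in electronic energy between the minima at the two ends of the path at B3LYP-D3(BJ)/def2-SVP in the gas phase. For this end of the path, the blind forecast of 4.0 kcal/mol for the reaction energy in electronic energy between the separate, relaxed molecules of the two sides at ωB97M-V/def2-TZVP//B3LYP-D3(BJ)/def2-SVP in the gas phase lies 3.7 kcal/mol over the calculated value.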